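Which bonds are made and which are lost in the step `C=C[N:7]=[N+:8]=[N-:9].COC(=O)C[C:6]#[C:1]C>>C=C[n:7]1[n:8][n:9][c:6](CC(=O)OC)[c:1]1C`, and how is its reaction energy corrected?

As drawn, from left to right, this step is a 1,3-dipolar cycloaddition of an azide to an alkyne.

Two bonds have to be made, N7-C1 and N9-C6, and the drawing shows no pair of atoms losing its connection. The left side holds two molecules. The azide `C=C[N:7]=[N+:8]=[N-:9]` is a chain of three nitrogens, N7, N8 and N9, with a positive formal charge on N8 and a negative one on N9; a vinyl group stands on N7. The alkyne `C[C:1]#[C:6]CC(=O)OC` has its triple bond between C1 and C6; a methyl group stands on C1, and on C6 stands a methylene group that carries a methyl ester. The right side holds one molecule, the triazole `C=C[n:7]1[n:8][n:9][c:6](CC(=O)OC)[c:1]1C`, with a five-membered ring. In it, N7-C1 links the nitrogen bearing the vinyl group to the carbon bearing the methyl group, and N9-C6 links the terminal nitrogen of the azide to the carbon bearing the ester side chain. C1-C6, a triple bond on the left, is a ring bond on the right, and N7-N8 and N8-N9, both drawn double in the azide, are ring bonds as well. The formal charges on N8 and N9 are gone, and the product is drawn neutral at every atom.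

Geometries, harmonic frequencies and energies are all computed at B3LYP-D3(BJ)/def2-SVP in the gas phase; the class is one in which two molecules become one; for both reaction energies the reactant side's energy is taken off the product side's: a difference between the separate, relaxed molecules of the two sides. A correction of +4.7 kcal/mol leads from this step's reaction energy of -73.0 kcal/mol in electronic energy to -68.3 kcal/mol with zero-point energy. Every vibration keeps some energy even at absolute zero, its zero-point energy; where two molecules join, part of their translation and rotation turns into new vibrations, which add to the product side's zero-point energy. Taking every class together, over 22,029 computed steps in which two molecules become one, none larger than 28 non-hydrogen atoms, +4.5 kcal/mol is the median correction, and from +3.4 kcal/mol to +5.6 kcal/mol lie four in five; without a class to go by, the estimate is the electronic reaction energy plus 4.5 kcal/mol, give or take 1.1 kcal/mol. That margin comes from the classes counted, most of them cycloadditions, and holds less often outside them. The 427 steps counted for this class have their median correction at +4.9 kcal/mol, and four in five of the corrections lie between +4.3 kcal/mol and +5.3 kcal/mol; this step's own correction lies inside that range. For a further step of the class: add 4.9 kcal/mol to its electronic reaction energy to obtain the one with zero-point energy; margin 0.6 kcal/mol (how far that range reaches from its median); the two margins come from how far the corrections scatter; the error of the level itself is in neither. Here the rule by the count of molecules yields -68.5 kcal/mol and the calculation -68.3 kcal/mol: a gap of 0.2 kcal/mol, inside that rule's margin of 1.1 kcal/mol. By the class's median, -73.0 kcal/mol plus 4.9 kcal/mol, the estimate for this step is -68.1 kcal/mol: a gap of 0.2 kcal/mol to the computed -68.3 kcal/mol, inside the class's margin of 0.6 kcal/mol; of the two rules neither lands nearer.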